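The reactant `C=[C:4](C)[CH2:7][NH:8][CH:6]=O` carries a formyl group on N8, and N8 is joined through the methylene carbon C7 to C4, the substituted carbon of an alkene that also bears a methyl group. The products are the imine `[NH:8]=[CH2:7]` and the enal `C=[C:4](C)[CH:6]=O`. Setting the two sides next to each other shows what has to change. C4-C6 forms. C7-C4 breaks. N8-C6 breaks. C7-N8, drawn single in the reactant, rises to a double bond in the imine. The four reacting atoms C4, C7, N8 and C6 make up a ring of four atoms at the saddle point.

From the structures, the forecaster expected a very high barrier for a closed-shell exchange of sigma bonds within so small a ring. It reasoned that an unfavourable energy balance between the two sides would add to the barrier. The forecaster thought that the empty orbital on the formyl carbon, the nitrogen lone pair and the alkene pi system would each take something off it. The forecaster argued that C6 would have to detach largely from N8 to reach the distant C4. It therefore pictured an acyl fragment bridging N8 and C4, and it expected N8-C6 to be the more stretched and more advanced of the two breaking bonds, with C7-C4 stretched less.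

The energies are electronic energies at B3LYP-D3/TZVP in the gas phase, each side as the set optimised it, each molecule on its own: the energies and the saddle point come from the RGD1 data set, which assigned the saddle point to this reaction with a trained classifier and reports no path followed from it at a DFT level. Ours are the bond orders (Wiberg, IAO basis) and the IAO charges, at B3LYP-D3(BJ)/def2-SVP on the set's geometries.

The optimised saddle point has 1.85 Å for C4-C6 and 2.05 Å for C7-C4 and 1.63 Å for N8-C6 at the transition state. For the carbon-carbon bond that breaks, the forecast of 1.95 Å for C7-C4 was 0.10 Å too short, which counts as a hit. The forecast of 2.15 Å for N8-C6 was 0.52 Å too long. The bond orders say how much of each breaking bond remains: the bond order of C7-C4 at the transition state, 0.37, is smaller than that of N8-C6, 0.70. Expressed as shares of the change between reactant and products, C7-C4 stands at 62% of its change in bond order at the transition state, and N8-C6 stands at 44% of its change in bond order. Turning to the two breaking bonds side by side: the blind forecast that N8-C6 would be further along than C7-C4 at the transition state does not hold: at the transition state, N8-C6 is less advanced than C7-C4. The new bond appears as C4-C6 with a bond order of 0.58 at the transition state, and the imine bond as C7-N8 with a bond order of 1.36. Over the ring as a whole, the three forming and breaking bonds have made 54% of their change in bond order on average, and the transition state is central.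

The energies come next. The calculation finds a barrier above the reactant that comes to 94.0 kcal/mol. On the height of this climb, the blind forecast of 92.0 kcal/mol for the barrier was 2.0 kcal/mol too low, which counts as a hit. The two sides are separated by a 33.6 kcal/mol reaction energy. The way back from imine and enal has a 60.4 kcal/mol reverse barrier above the separate products.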